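On seeing the structures, the forecaster thought of the benzene ring that is lost from one side to the other: `c12n(c(c(c-1ssc2)NC(=O)[c:6]1[cH:4][c:8](c(c(O)[cH:2]1)C(C)C)[O:1][CH2:5][CH:9]=[CH2:7])=O)-c1ccc(cc1OC)OC>>[CH:2]1C(=C([C:8]([C@H:4]([CH2:7][CH:9]=[CH2:5])[C:6]=1C(Nc1c2-c(css2)n(c1=O)-c1ccc(cc1OC)OC)=O)=[O:1])C(C)C)O`.

The reaction is the Claisen rearrangement of an allyl aryl ether.

Which bonds must change? C7-C4 forms and C5-O1 breaks. In the reactant the allyl chain of C5, C9 and C7 hangs on O1, and O1 sits on the ring carbon C8. C4, next to C8, carries a hydrogen. In the product the chain hangs on C4 through C7, and O1 is a carbonyl oxygen on C8. O1-C8 turns into a double bond. C9-C5 becomes a double bond, and C7-C9 drops to a single bond.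

How high should the barrier be? The forecaster reasoned that the lost benzene ring would make the barrier high. It judged that a plain allyl aryl ether would be the yardstick. The forecaster expected the hydroxyl group para to C4 to help a little. It expected the carboxamide on C6 to ease the transition state slightly. It expected the isopropyl group on the other ortho carbon to raise the reactant a little. The forecaster concluded that the barrier should lie a little under the yardstick.

How long should the two partial bonds be? The forecaster pictured a transition state with both of them long. It reasoned that the lost ring would delay the carbon-carbon bonding, so that C7-C4 would remain long. It expected C5-O1 to be well stretched, with two fragments loosely held together.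

Now the calculation. Both energies and geometries were computed with the neural network potential OrbMol v2. The measure is gas-phase electronic energy, from the starting minimum, unless said otherwise.

What height does the step have? The reactant faces a 36.5 kcal/mol barrier. The blind guess of 35.5 kcal/mol for the barrier lies 1.0 kcal/mol under the calculated value. A single initial conformer lies behind the barrier.

What separates the two sides of the step? The computation gives a reaction energy of 4.7 kcal/mol between the minima at either end.

What do the bonds look like at the saddle point? Bond orders are Wiberg's, taken from GFN2-xTB. The ring shows a bond order of 1.20 for C8-C4 in the transition state, a bond order of 1.22 for C4-C6 and a bond order of 1.53 for C6-C2. The allyl chain has a bond order of 1.47 for C9-C5 and a bond order of 1.46 for C7-C9, and the oxygen has a bond order of 1.41 for O1-C8. The bond that forms and the bond that breaks carry a bond order of 0.37 for C7-C4 and a bond order of 0.34 for C5-O1.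

How long is the forming bond? The optimised structures have a C7-C4 separation of 2.14 Å at the transition state, against C7-C4 at 1.56 Å at the product end. The blind forecast of 2.35 Å for C7-C4 at the transition state is 0.21 Å longer than the calculated value.

And the breaking bond? Its two lengths are C5-O1 at 1.44 Å at the start of the path and C5-O1 at 2.04 Å in the transition structure. The guess of 2.15 Å for C5-O1 is 0.11 Å longer than the calculated value. The potential aims to copy ωB97M-V in def2-TZVPD. A correction fitted to DFT on related steps lowered the energy of the saddle point by three tenths of a kcal/mol.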